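Which bonds have to be made and broken in `CC(=O)c1ccc(/[N:9]=[CH:2]/[O:1][C:4](C)=O)cc1>>CC(=O)c1ccc([N:9]([C:4](C)=O)[CH:2]=[O:1])cc1`? The step drawn here, read from left to right, is a Mumm rearrangement. N9-C4 forms and O1-C4 breaks: that is the one new sigma bond and the one lost. What happens to the atoms in between? C2-O1 rises to a double bond, and C2-N9 drops to a single bond.

Now read the reactant atom by atom. N9 carries an aromatic ring and is joined by a double bond to C2. C2 carries one hydrogen and O1, and O1 is joined in turn to C4. What is C4? It is a carbonyl carbon, bearing a methyl group and its own doubly bonded oxygen, so the unit on O1 is an acetyl group. You can trace a chain of four atoms, C4, O1, C2, N9, and the new bond joins the two ends of that chain.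

What sits on the aromatic ring? It is a benzene ring of six carbons, with N9 at one position and a further acetyl group at the para position. That ring acetyl group carries no label, and none of its bonds is among those that change. Neither side of the drawing shows a formal charge, and the two species are isomers.

And what is new in the product? N9 now bears three carbon substituents through single bonds: the aromatic ring, the acetyl group of C4, and C2, which has become a formyl carbon with its hydrogen and doubly bonded O1.

The geometries come from B3LYP-D3(BJ)/def2-SVP; the barriers, electronic energies in the gas phase, count from the reactant at its lowest located minimum. This step's barrier reads 22.3 kcal/mol at B3LYP-D3(BJ)/def2-SVP and 24.9 kcal/mol at ωB97M-V/def2-TZVP, a move by +2.6 kcal/mol. In its class, 39 steps computed alike, the same change comes to +1.9 kcal/mol in the median and to between +0.8 kcal/mol and +2.7 kcal/mol in eight of ten: this step lies inside that span. For a next step of this class computed alike: add the class's median to the barrier at B3LYP-D3(BJ)/def2-SVP and allow for 1.1 kcal/mol: so near the sum came to the barrier at ωB97M-V/def2-TZVP in eight of ten or more of these steps. Held against this step: the sum, 24.2 kcal/mol, lies 0.7 kcal/mol from the barrier at ωB97M-V/def2-TZVP, 24.9 kcal/mol: inside the allowance.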